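Which bonds have to be made and broken, and between which labelled atoms, in the step `COC(=O)[c:4]1c(=O)o[cH:9][cH:2][cH:6]1.c1csc([CH:5]=[CH2:8])n1>>COC(=O)[C@@:4]12C(=O)O[C@@H:9]([CH:2]=[CH:6]1)[CH2:8][C@H:5]2c1nccs1`? The step drawn here, read from left to right, is a Diels-Alder reaction of a 2-pyrone with an alkene. Two bonds have to be made, C4-C5 and C9-C8, and no link between two atoms has to be broken outright. The pyrone on the left is a six-membered ring. Its members, in turn, are C4, the lactone carbonyl carbon, the ring oxygen, C9, C2 and C6. C4 carries a methyl ester group and is bonded to the lactone carbonyl carbon, while C9 carries one hydrogen and is bonded to the ring oxygen. C2 and C6 each carry one hydrogen. Drawn with localised double bonds, the ring has these at C4-C6 and C2-C9. The alkene partner has a methylene end at C8, and C5 carries one hydrogen and a thiazole ring, attached through the ring carbon that lies between nitrogen and sulfur. The right side is one bicyclic lactone with bridgeheads C4 and C9, joined by three bridges of two atoms each: the lactone carbonyl carbon with the oxygen, C6 with C2, and C5 with C8. C4-C6 drops to a single bond, and so does C2-C9. C6-C2 rises to a double bond. C5-C8 drops to a single bond. The carbon bearing the ester group is now bonded to the carbon bearing the thiazole ring, and C8 links C5 to the oxygen-bearing bridgehead C9. By reaction energy is meant the difference between the separate, relaxed molecules of the two sides; all energies are electronic energies in the gas phase; one set of geometries, optimised at B3LYP-D3(BJ)/def2-SVP, serves both levels. For this step the calculation gives a reaction energy of -25.9 kcal/mol at B3LYP-D3(BJ)/def2-SVP and of -31.6 kcal/mol at ωB97M-V/def2-TZVP, a shift of -5.7 kcal/mol. Among the 317 steps counted for this class, the median shift is -5.2 kcal/mol, with eight of ten between -6.4 kcal/mol and -4.2 kcal/mol; this step is among those counted and lies inside that span. As to a further step of the class, the estimate of the reaction energy at ωB97M-V/def2-TZVP is the value at B3LYP-D3(BJ)/def2-SVP less 5.2 kcal/mol, usually to within 1.2 kcal/mol, that span's farthest reach from its median; the margin tells how well the one level can stand in for the other in this class, not how accurate either is. This step by the rule: -25.9 kcal/mol less 5.2 kcal/mol comes to -31.1 kcal/mol; at ωB97M-V/def2-TZVP the calculation gives -31.6 kcal/mol; 0.5 kcal/mol apart, inside the margin.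

How often such an estimate holds was counted on some computed cases of the class; for further cases it may hold less often.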